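`Cl/[CH:1]=[CH:9]/[CH:2]=[CH2:3].CO/[CH:7]=[CH:5]/C=O`

Can you find C3-C5 and C1-C7, the two bonds to be made, and say what has to be broken, in `Cl/[CH:1]=[CH:9]/[CH:2]=[CH2:3].CO/[CH:7]=[CH:5]/C=O>>CO[C@@H:7]1[C@H:1](Cl)[CH:9]=[CH:2][CH2:3][C@H:5]1C=O`? As drawn, from left to right, this step is a Diels-Alder reaction.

Take the two molecules in turn. The diene is `Cl/[CH:1]=[CH:9]/[CH:2]=[CH2:3]`: a chain of four carbons, C1, C9, C2 and C3, with the double bonds C9-C1 and C3-C2 joined through the single bond C2-C9. C1 carries the chlorine and one hydrogen, and C3 is a methylene end. What is the other molecule? It is `CO/[CH:7]=[CH:5]/C=O`, with one carbon-carbon double bond, C5-C7. C7 carries a methoxy group through its oxygen, and C5 carries an aldehyde group. As drawn, the chlorine on C1 stands trans to the rest of the chain across C9-C1, and the methoxy group on C7 stands trans to the aldehyde group across C5-C7.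

Now the changes. C3-C5 forms, joining the methylene end of the diene to the carbon with the aldehyde group. C1-C7 forms, joining the carbon with the chlorine to the carbon with the methoxy group. What breaks outright? No bond comes apart here. C9-C1 drops to a single bond, C3-C2 drops to a single bond and C5-C7 drops to a single bond, while C2-C9 rises to a double bond. In the calculation the transition state is exo, with the diene s-cis, and the reacting atoms there form a ring of six atoms.

The product is `CO[C@@H:7]1[C@H:1](Cl)[CH:9]=[CH:2][CH2:3][C@H:5]1C=O`, with a new six-membered carbon ring whose one double bond is C2-C9. In it C1 bears the chlorine, C7 the methoxy group and C5 the aldehyde group, and C3 is a ring methylene.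

Both barriers are electronic energies in the gas phase, counted from the separated molecules, on geometries from B3LYP-D3(BJ)/def2-SVP. The barrier of this step: 30.5 kcal/mol at B3LYP/def2-SVP; 19.1 kcal/mol at B3LYP-D3(BJ)/def2-SVP; the move, -11.4 kcal/mol. Eight of ten of the 3,831 steps of its class computed alike show a move between -12.3 kcal/mol and -9.0 kcal/mol, with a median of -10.5 kcal/mol: this step lies inside that span. A next step of this class computed alike: its barrier at B3LYP/def2-SVP plus the class's median, give or take 1.8 kcal/mol, is what to expect at B3LYP-D3(BJ)/def2-SVP: it held in eight of ten or more of these steps. For this step the sum is 20.0 kcal/mol and the barrier at B3LYP-D3(BJ)/def2-SVP 19.1 kcal/mol: 0.9 kcal/mol apart, within the allowance.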